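On seeing the structures, the forecaster thought of a single pericyclic shift around a ring of six reacting atoms. The drawing allows that reading. In `c1coc(/[CH:9]=[CH:2]/[O:4][CH2:8][CH:5]=[CH2:3])c1` an oxygen, O4, links a vinyl unit, C9 and C2, to an allyl unit, C8, C5 and C3, and a furyl ring sits on C9. In `c1coc([C@H:9]([CH2:3][CH:5]=[CH2:8])[CH:2]=[O:4])c1` C9 carries the allyl chain through C3, and C2 with O4 has become an aldehyde. C9-C3 forms, O4-C8 breaks. In the drawn structures C2-O4 and C8-C5 rise to double bonds, and C9-C2 and C5-C3 drop to single bonds.

What would set the height of the climb? The forecaster reasoned that the cost should lie in loosening the carbon-oxygen bond while the new carbon-carbon bond is still weak, and it expected the making of a carbonyl group to pay some of that back. It thought the furyl group would stand in conjugation with the vinyl ether double bond, and that the loss of this conjugation would add to the barrier. The forecaster judged that the unsubstituted allyl side would bring no help. It also assumed that the method would give pericyclic barriers on the low side.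

And the geometry? The forecaster argued that the ring on C9 should stabilise the developing fragment, so that it pictured a stretched carbon-oxygen bond and a long carbon-carbon contact. It expected the two bonds to be about equally far along, so the transition state should be central.

Now to what has to be known, one item at a time. How long is the new contact in the chair-shaped ring of six atoms? The optimised saddle point has a C9-C3 distance of 2.41 Å at the transition state, set against a C9-C3 distance of 1.55 Å at the product end of the path. On this contact, the blind forecast of 2.30 Å for C9-C3 at the transition state is 0.11 Å shorter than the calculated value and counts as a hit.

How far has the ether bond opened? It starts from an O4-C8 distance of 1.42 Å at the reactant end of the path, and the saddle point shows an O4-C8 distance of 1.99 Å at the transition state. The forecast of 1.95 Å for O4-C8 is 0.04 Å shorter than the calculated value and counts as a hit.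

Lengths alone do not tell how much bonding has changed hands, and a second measure is needed: the charges are IAO charges and the bond orders are of Wiberg's kind, in the IAO basis, at B3LYP-D3(BJ)/def2-SVP. By that measure C9-C3 has made 27% of its change in bond order at the transition state, and O4-C8 has made 59% of its change in bond order. The two bonds are thus less evenly advanced than the forecaster expected, with O4-C8 ahead. In the calculation, on average the two forming and breaking bonds stand at 43% of their change in bond order. Where does that place the saddle point between the two ends? The blind forecast that the transition state would be central holds: this is a central transition state.

How high is it? A convention comes before the number: barriers are counted from the reactant at its lowest located minimum; unless something else is named they are given in electronic energy, in the gas phase, at B3LYP-D3(BJ)/def2-TZVP//B3LYP-D3(BJ)/def2-SVP. The calculation then gives a 24.9 kcal/mol barrier in electronic energy above the reactant at its lowest located minimum at B3LYP-D3(BJ)/def2-TZVP//B3LYP-D3(BJ)/def2-SVP in the gas phase. As to the height, the blind forecast of 27.0 kcal/mol for the barrier in electronic energy above the reactant at its lowest located minimum at B3LYP-D3(BJ)/def2-TZVP//B3LYP-D3(BJ)/def2-SVP in the gas phase lies 2.1 kcal/mol over the calculated value.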